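How high is the barrier of this step between a ketene and an alkyne, and how much does that number depend on the calculation?

Let us begin with the drawing and with what sits on the atoms that react: `O=[C:2]=[CH2:5].CC[C:7]#[C:3]N(C)C(C)=O>>CC[C:7]1=[C:3](N(C)C(C)=O)[C:2](=O)[CH2:5]1`. The step drawn here, read from left to right, is a [2+2] cycloaddition of a ketene with an alkyne to a cyclobutenone.

In the ketene, C2 stands in the middle of a chain of three heavy atoms. It carries the oxygen by a double bond and is joined to C5 by a second double bond. C5 is a methylene end, with two hydrogens and no other group.

The alkyne has two different ends. C7 bears an ethyl group. C3 bears a nitrogen atom, and that nitrogen carries a methyl group and an acetyl group, so the acetyl carbonyl carbon stands two bonds from C3.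

Now for the bonds. Two new bonds form, and each joins a ketene carbon to an alkyne carbon. C5-C7 forms between the methylene end and the carbon with the ethyl group. C2-C3 forms between the central ketene carbon and the carbon with the nitrogen. Two bonds already present change their order: C5-C2 drops to a single bond, and C3-C7, a triple bond in the alkyne, is a double bond in the product. The carbon-oxygen double bond on C2 stays as drawn, and so does everything on the nitrogen.

The result is a four-membered ring of C2, C3, C7 and C5. Its double bond carries the nitrogen group on C3 and the ethyl group on C7, and C2 is a ring carbonyl carbon.

Both barriers are electronic energies in the gas phase, counted from the separated molecules, on geometries from B3LYP-D3(BJ)/def2-SVP. +5.8 kcal/mol: by so much this step's barrier moves from B3LYP-D3(BJ)/def2-SVP, 19.9 kcal/mol, to ωB97M-V/def2-TZVP, 25.7 kcal/mol. Its class, 51 steps computed alike, has a median of +6.7 kcal/mol for that change, with eight of ten from +5.7 kcal/mol to +7.8 kcal/mol: this step lies inside that span. The barrier at B3LYP-D3(BJ)/def2-SVP with the class's median added came within 1.1 kcal/mol of the barrier at ωB97M-V/def2-TZVP in eight of ten or more of these steps: allow for as much on a next step of the class. On this step itself 19.9 kcal/mol with the median added gives 26.6 kcal/mol, 0.9 kcal/mol from the 25.7 kcal/mol at ωB97M-V/def2-TZVP: within that allowance; taken as it is, the barrier at B3LYP-D3(BJ)/def2-SVP misses that at ωB97M-V/def2-TZVP by 5.8 kcal/mol; this step is one of the 51 steps counted.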